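`C[C:8]1=[C:2](Cl)[CH2:7][C:4](=[O:1])[CH2:3]1>>C[C:8]([C:2](Cl)=[CH2:7])=[CH2:3].[C-:4]#[O+:1]`

`C[C:8]1=[C:2](F)[CH2:7][C:4](=[O:1])[CH2:3]1>>C[C:8]([C:2](F)=[CH2:7])=[CH2:3].[C-:4]#[O+:1]`

Read from left to right, both reactions drawn here are of one class: each is a cheletropic loss of carbon monoxide from a cyclic ketone to a diene.

In the chloro member and the fluoro member alike, the starting molecule is a five-membered cyclic ketone with one ring double bond and a methyl group on that double bond. The carbonyl carbon C4, double-bonded to O1, stands between the methylene carbons C7 and C3, and the ring double bond joins C2 to C8, the carbon that bears the methyl group. C7-C4 and C3-C4 break, and no bond forms between atoms that were unbonded. C7-C2 rises to a double bond, C8-C3 rises to a double bond, C4-O1 rises to a triple bond, and C2-C8 drops to a single bond. The one group that is changed stands on C2: chlorine in the chloro member, fluorine in the fluoro member. C2 belongs to neither breaking bond; it is bonded directly to C7, an end of C7-C4. The products are carbon monoxide, made up of C4 and O1, and an open-chain diene with C7 and C3 as its methylene ends, the methyl group on C8 and the halogen on C2.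

For either member a barrier is the height above the reactant at its lowest located minimum; the numbers compared are electronic energies at B3LYP-D3(BJ)/def2-SVP; each structure is the one optimised in the gas phase, with the solvent model added by a single-point calculation; no lower barrier is named where the two lie within 1.0 kcal/mol. The barriers in the gas phase are 55.9 kcal/mol for the chloro member and 54.4 kcal/mol for the fluoro member; between the two lies a gap of 1.5 kcal/mol, the fluoro member being the lower. The chloro member comes to a barrier of 57.0 kcal/mol in a conductor-like polarizable continuum model of toluene, the fluoro member to one of 55.5 kcal/mol; the fluoro member's is the lower by 1.5 kcal/mol. Between the gas phase and the conductor-like model of toluene the two barriers move by +1.1 kcal/mol (the chloro member) and +1.1 kcal/mol (the fluoro member); the gap, the fluoro member's barrier less the chloro member's, stays at -1.5 kcal/mol: unchanged to the tenth. Across 320 counted pairs of 264 reactions in this class, the same change of medium moves a barrier by 1.1 kcal/mol in the median and a pair's gap by 0.1 kcal/mol, sizes without sign; eight of ten gaps move by 0.3 kcal/mol or less; counted over the 131 pairs whose gap is called in the gas phase: the same order in the conductor-like model of toluene in 122, the other order in none, too close to call in 9; this pair is among those counted. Turning to a further pair of the class, the estimate of the gap in the conductor-like model of toluene is the gap in the gas phase, to within 0.3 kcal/mol in eight cases of ten; a barrier by itself moves by 1.1 kcal/mol in the median, at least twice as far as a gap (0.1 kcal/mol); none of these numbers says how accurate the continuum model is. Here the gap moves by 0.0 kcal/mol, which is within the allowance of 0.3 kcal/mol; the order of the two holds, with the fluoro member the lower in the gas phase as in the conductor-like model of toluene.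

How often such an estimate holds was counted on some computed cases of the class; for further cases it may hold less often.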